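A careful reader starts with what can be checked. At the reactant end of the path stand two separate molecules, and the reaction as drawn runs `O=c1o[cH:3][cH:1][cH:5][cH:4]1.CN(C)C(=O)[C:6](C)=[CH2:7]>>CN(C)C(=O)[C@:6]1(C)[C@H:4]2C(=O)O[C@H:3]([CH:1]=[CH:5]2)[CH2:7]1`. As drawn, from left to right, this step is a Diels-Alder reaction of a 2-pyrone with an alkene. The ring of `O=c1[cH:4][cH:5][cH:1][cH:3]o1` has six atoms. Walk round it and check: the carbonyl carbon, the ring oxygen, C3, C1, C5, C4, and back to the carbonyl carbon. C3 and C1 are joined by a drawn double bond, and so are C5 and C4, while C1 and C5 share a single bond. In `[CH2:7]=[C:6](C)C(=O)N(C)C`, C6 carries a methyl group and the dimethylamide group, and C7 is a methylene end, with a double bond between C6 and C7.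

The product side can be read the same way. Two bonds form: C4-C6 and C3-C7. They join the two molecules at C4 and C3 on the ring side and at C6 and C7 on the alkene side. C6-C7 drops to a single bond, C4-C5 and C1-C3 each drop to a single bond, and C1-C5 rises to a double bond. C3 keeps its ring oxygen and C4 keeps its carbonyl carbon, so the ester link stays in the product.

Those are claims of a drawing, and a sceptic wants measures. Unless something else is named, an energy here is an electronic energy at B3LYP-D3(BJ)/def2-SVP in the gas phase, and a barrier is counted from the complex of the two partners. By bond order is meant the Wiberg bond order in the IAO basis. How far apart stand C4 and C6, and C3 and C7, at a point near the start of the stretch? 3% into the stretch of the path in which the bonds change, the electronic energy at B3LYP-D3(BJ)/def2-SVP in the gas phase stands at 15.9 kcal/mol above the complex of the two partners; C4-C6 is 2.74 Å long (bond order 0.05), C3-C7 is 2.57 Å long (0.06).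

How high is the saddle point that C4-C6 and C3-C7 have to pass? The climb comes out as a barrier of 28.1 kcal/mol in electronic energy above the complex of the two partners at B3LYP-D3(BJ)/def2-SVP in the gas phase. Beside it stands a barrier of 30.7 kcal/mol in electronic energy above the complex of the two partners at ωB97M-V/def2-TZVP//B3LYP-D3(BJ)/def2-SVP in the gas phase. Where on the way does that saddle point lie? The transition state lies at 46% of the stretch of the path in which the bonds change. And how far have the bond changes come there? Judged by how far the bond changes have come at the transition state, 39% on average (under 40% early, over 60% late), the transition state is early; the per cent of the stretch says where it lies on the way, which is another measure. The path has a single stage.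

Which lengths and bond orders do C4-C6 and C3-C7 have at the next point worth checking? 50% into the stretch of the path in which the bonds change, the electronic energy at B3LYP-D3(BJ)/def2-SVP in the gas phase stands at 27.9 kcal/mol above the complex of the two partners; C4-C6 is 2.29 Å long (bond order 0.38), C3-C7 is 2.07 Å long (0.50). At 50% of that stretch the path is not yet at its end: the energy there lies 42.3 kcal/mol above the minimum at the product end of the path. The step comes out with a -14.4 kcal/mol reaction energy in electronic energy between the minima at the two ends of the path at B3LYP-D3(BJ)/def2-SVP in the gas phase. This step's reaction energy is better taken from ωB97M-V/def2-TZVP, which on the same geometries gives -21.7 kcal/mol.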